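`C/[C:4](O)=[CH:1]\[C:9](N)=[CH:7]/N`

The bonds that have to change are C4-C7, C4-C1, C9-C1 and C9-C7, in the reaction `C/[C:4](O)=[CH:1]\[C:9](N)=[CH:7]/N>>C[C@@:4]1(O)[CH:1]=[C:9](N)[C@@H:7]1N`. In this step a carbon-carbon bond forms, a carbon-carbon single bond becomes a double bond and two carbon-carbon double bonds become single bonds; the steps of its class, steps that start from one molecule, taken from a public data set and computed anew, all share this pattern of bonds between the same elements. Membership goes by the changing bonds and by which of them share an atom, not by what else the molecule bears; the largest member has 10 non-hydrogen atoms. The reactant is an open-chain diene whose four chain carbons run C4, C1, C9, C7, with double bonds at C4-C1 and C9-C7 joined by the single bond C9-C1. C4 carries a methyl group and a hydroxyl group. C1 carries a hydrogen, C9 an amino group, and C7 a hydrogen and a second amino group. Across C4-C1 the methyl group is drawn on the same side as C9, and across C9-C7 the amino group of C7 is drawn on the same side as C1. C7 and C4 are the two ends of the chain, and C4-C7 forms between them. C4-C1 drops to a single bond, C9-C7 drops to a single bond, and C9-C1 rises to a double bond. At the saddle point the reacting atoms form a ring of four atoms. The product is a cyclobutene, and the new ring holds C4 with its methyl and hydroxyl groups and C7 with its hydrogen and amino group as two neighbouring stereocentres, each drawn with a defined configuration. Both barriers are electronic energies in the gas phase, counted from the minimum at the reactant end of the path, on geometries from B3LYP-D3(BJ)/def2-SVP. Between M06-2X/def2-TZVP and ωB97M-V/def2-TZVP this step's barrier moves by -1.8 kcal/mol: from 44.0 kcal/mol to 42.2 kcal/mol. Its class, 388 steps computed alike, has a median of -1.5 kcal/mol for that change, with eight of ten from -1.9 kcal/mol to -1.1 kcal/mol: this step lies inside that span. In eight of ten or more of these steps the class's median, added to the barrier at M06-2X/def2-TZVP, gave the barrier at ωB97M-V/def2-TZVP to within 0.4 kcal/mol: on a next step of the class computed alike allow for that much. Taken as it is, this step's barrier at M06-2X/def2-TZVP misses the one at ωB97M-V/def2-TZVP by 1.8 kcal/mol; with the median added the sum reads 42.5 kcal/mol and misses by 0.3 kcal/mol: within the allowance. This step belongs to the 388 steps counted.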